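The forecaster could see the structures, the bonds that change, the level of theory and the medium; it could see no number of the calculation. The reaction as drawn is `FC(F)[C:2]#[N+:3][S-:5].CO[C:8]1=[CH:9]CCC1=O>>CO[C@:8]12C(=O)CC[C@H:9]1[S:5][N:3]=[C:2]2C(F)F`. As drawn, from left to right, this step is a 1,3-dipolar cycloaddition of a nitrile sulfide to an alkene. Partner A is `FC(F)[C:2]#[N+:3][S-:5]`, which bears C2, N3 and S5, and partner B is `CO[C:8]1=[CH:9]CCC1=O`, which bears C8 and C9.

Partner A is an open chain: C2 carries the difluoromethyl group and is joined to N3, and N3 is joined to S5, with a formal positive charge on N3 and a formal negative charge on S5. Partner B is a five-membered ring in which C8 carries the methoxy group and stands next to the ketone carbon, while C9 carries one hydrogen and is joined to C8 by the double bond. Two bonds form, C2-C8 and S5-C9. C8-C9 drops to a single bond, and C2-N3, drawn triple in partner A, is drawn double in the product. The drawn product has two five-membered rings that share a bond.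

The forecaster reasoned that a nitrile sulfide would be a high-energy dipole, and it judged the enone a good partner for such a dipole. It expected the barrier above the complex to be pushed up by the need to build a quaternary centre at C8. It also expected the competition between the methoxy group and the ketone to add to that barrier. The forecaster expected a strong orbital interaction between C2 and C8, and it guessed the length of that bond on those grounds. The forecaster reasoned that S5-C9 would be long at the saddle point because sulfur is a large third-row atom. The forecaster expected both forming bonds to remain short of formed and the dipole to stay close to linear, and it concluded that the transition state would lie on the early side of the path.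

The calculation finds a saddle point with a single imaginary frequency of 324i cm-1. Along the path the bonds change in one stage. For the energies, barriers are counted from the complex of the two partners; unless something else is named they are given in electronic energy, in the gas phase, at B3LYP-D3(BJ)/def2-TZVP//B3LYP-D3(BJ)/def2-SVP. The approach of the two molecules meets a barrier in electronic energy above the separated molecules at B3LYP-D3(BJ)/def2-SVP in the gas phase that comes to 2.1 kcal/mol. The step itself faces a barrier in electronic energy above the complex of the two partners at B3LYP-D3(BJ)/def2-TZVP//B3LYP-D3(BJ)/def2-SVP in the gas phase that comes to 14.3 kcal/mol. The blind forecast of 13.0 kcal/mol for the barrier in electronic energy above the complex of the two partners at B3LYP-D3(BJ)/def2-TZVP//B3LYP-D3(BJ)/def2-SVP in the gas phase came out 1.3 kcal/mol too low, which counts as a hit. Across the path from end to end comes a reaction energy in electronic energy between the minima at the two ends of the path at B3LYP-D3(BJ)/def2-TZVP//B3LYP-D3(BJ)/def2-SVP in the gas phase that comes to -25.9 kcal/mol.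

What does the saddle point cost each molecule? Each partner pays for its deformation, and the electronic distortion energy of partner B at B3LYP-D3(BJ)/def2-SVP in the gas phase, 8.1 kcal/mol, is smaller than that of partner A, 19.0 kcal/mol. Opposite these costs stands an electronic interaction energy of -25.1 kcal/mol between the two distorted partners at the transition state at B3LYP-D3(BJ)/def2-SVP in the gas phase.

The geometry comes next. The optimised saddle point has C2-C8 at 2.33 Å at the transition state, against C2-C8 at 1.53 Å at the product end of the path. The blind forecast of 2.25 Å for C2-C8 at the transition state came out 0.08 Å too short, which counts as a hit. For the sulfur end, the geometry has S5-C9 at 2.51 Å, against S5-C9 at 1.85 Å at the product end of the path. The blind forecast of 2.50 Å for S5-C9 at the transition state came out 0.01 Å too short, which counts as a hit. In the motion across the saddle point, C2-C8 makes up 55% of the stretching of the two forming bonds in the imaginary mode, and S5-C9 makes up 45% of the stretching of the two forming bonds in the imaginary mode.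

For the electrons, bond orders are Wiberg bond orders in the IAO basis and charges are IAO charges, at B3LYP-D3(BJ)/def2-SVP. The sulfur atom goes from a charge of -0.07 e on S5 at the reactant end of the path to a charge of 0.13 e on S5 at the transition state. The dipole carbon goes from a charge of 0.08 e on C2 at the reactant end of the path to a charge of 0.03 e on C2 at the transition state. Over each whole molecule, the saddle point carries a net charge of 0.01 e on partner A at the transition state and a net charge of -0.01 e on partner B at the transition state.

How far have the bonds come? The new contacts show C2-C8 with a bond order of 0.24 at the transition state and S5-C9 with a bond order of 0.36. The two multiple bonds of the partners stand with C2-N3 with a bond order of 2.13 and C8-C9 with a bond order of 1.38. C2-C8 has covered 26% of the way to its product bond order, and S5-C9 has covered 38% of the way to its product bond order. The two forming bonds have made 32% of their change in bond order on average. The blind forecast that the transition state would be early holds: the saddle point is early. This step's reaction energy is better taken from ωB97M-V/def2-TZVP, which on the same geometries gives -38.5 kcal/mol. ωB97M-V/def2-TZVP also gives this step a barrier of 15.9 kcal/mol above the complex of the two partners, though there it is not clearly the better level.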